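Start with the groups that sit on and next to the reacting atoms, and read them off the reaction as drawn: `c1cc([C:10]([CH:9]=[C:2]=[O:7])=[O:4])ccn1.C[C:1]#[C:5]C>>C[c:1]1[o:4][c:10](-c2ccncc2)[cH:9][c:2](=[O:7])[c:5]1C`. As drawn, from left to right, this step is a [4+2] cycloaddition of an alpha-oxoketene with an alkyne to a 4H-pyran-4-one.

What do you see in `[O:7]=[C:2]=[CH:9][C:10](=[O:4])c1ccncc1`? A ketene unit runs from O7 through C2 to C9: O7 is double-bonded to C2, and C2 is double-bonded to C9. C9 carries one hydrogen and is joined by a single bond to C10. C10 is a ketone carbon: it holds O4 by a double bond, and its remaining substituent is a pyridine ring, attached through the ring carbon opposite the nitrogen. So O4, C10, C9 and C2 make a chain of four atoms, with O4 at one end and C2 at the other.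

And what about `C[C:1]#[C:5]C`? Here you have a carbon-carbon triple bond, C1-C5, with one methyl group on each carbon. The two alkyne carbons carry identical groups.

Which bonds must change? Two bonds form: O4-C1 joins the ketone oxygen to one alkyne carbon, and C2-C5 joins the ketene carbon to the other. Along the chain, O4-C10 drops to a single bond, C10-C9 rises to a double bond, and C9-C2 drops to a single bond. C1-C5 drops to a double bond.

What do you end up with? The product, `C[c:1]1[o:4][c:10](-c2ccncc2)[cH:9][c:2](=[O:7])[c:5]1C`, has a new six-membered ring closed through O4-C1 and C2-C5, with O4 as its one ring oxygen. The methyl groups stay on C1 and C5, the pyridine ring on C10, the hydrogen on C9, and O7 on C2, now as the carbonyl oxygen of the ring.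

On geometries from B3LYP-D3(BJ)/def2-SVP throughout: electronic energies in the gas phase, with barriers from the separated molecules. 12.6 kcal/mol at B3LYP-D3(BJ)/def2-SVP, 20.2 kcal/mol at ωB97M-V/def2-TZVP: this step's barrier moves by +7.6 kcal/mol between the two. That move has a median of +7.4 kcal/mol in its class (127 steps computed alike) and runs from +6.1 kcal/mol to +8.2 kcal/mol in eight of ten: this step lies inside that span. Add the class's median to a barrier at B3LYP-D3(BJ)/def2-SVP: in eight of ten or more of these steps the sum lay within 1.3 kcal/mol of the barrier at ωB97M-V/def2-TZVP; on a next step of the class allow for as much. This step's own sum, 20.0 kcal/mol, misses its barrier at ωB97M-V/def2-TZVP by 0.2 kcal/mol: within the allowance; with nothing added the two barriers lie 7.6 kcal/mol apart; this step is one of the 127 steps counted.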